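Student: When someone quotes the barrier for this cyanate rearrangement, which number do they mean?

Tutor: Let us begin with the structures as drawn. In `O=C(C(F)(F)F)[C@@H:9]([CH:3]=[CH2:4])[O:6][C:5]#[N:7]` the carbon C9 carries three groups: the trifluoroacetyl group, the vinyl group made of C3 and C4, and the cyanate oxygen O6, which is joined through C5 to the nitrogen N7. In the product `O=C(C(F)(F)F)/[CH:9]=[CH:3]\[CH2:4][N:7]=[C:5]=[O:6]` the nitrogen sits on C4. O6-C9 breaks and N7-C4 forms. C9-C3 and C5-O6 rise to double bonds, C5-N7 drops from a triple to a double bond, and C3-C4 drops to a single bond. The reacting atoms form a ring of six atoms at the transition state, with the carbonyl of the trifluoroacetyl group s-cis to the forming C9-C3 double bond.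

From the structures alone, the forecaster reasoned that an isocyanate should be more stable than a cyanate. It reasoned that the new double bond next to the carbonyl group should add stabilisation, and it expected the cis alkene to take some of that back. The forecaster thought the trifluoroacetyl group would work against positive charge at C9, so it expected no help for the barrier from ionic character.

Now a convention for the energies: the level is ωB97M-V/def2-TZVP//B3LYP-D3(BJ)/def2-SVP in the gas phase and the energies are given in electronic energy, unless something else is named; a barrier is counted from the reactant at its lowest located minimum. For the reaction energy, the blind forecast of -22.0 kcal/mol for the reaction energy in electronic energy between the separate, relaxed molecules of the two sides at ωB97M-V/def2-TZVP//B3LYP-D3(BJ)/def2-SVP in the gas phase was 12.7 kcal/mol too high. The climb to the saddle point comes out as a barrier of 17.7 kcal/mol in electronic energy above the reactant at its lowest located minimum at ωB97M-V/def2-TZVP//B3LYP-D3(BJ)/def2-SVP in the gas phase. The blind forecast of 26.0 kcal/mol for the barrier in electronic energy above the reactant at its lowest located minimum at ωB97M-V/def2-TZVP//B3LYP-D3(BJ)/def2-SVP in the gas phase was 8.3 kcal/mol too high.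

That was the bare electronic energy, and the same saddle point can be quoted in other kinds. With vibrations at rest included, the calculation finds a barrier of 17.0 kcal/mol in electronic energy with zero-point energy above the reactant at its lowest located minimum at ωB97M-V/def2-TZVP//B3LYP-D3(BJ)/def2-SVP in the gas phase. Thermal terms lead to a barrier of 16.6 kcal/mol in enthalpy above the reactant at its lowest located minimum at ωB97M-V/def2-TZVP//B3LYP-D3(BJ)/def2-SVP in the gas phase. The free energy of activation is the difference in free energy between the saddle point and the starting minimum, the quantity that enters a rate expression. In that kind the molecule has a barrier of 17.7 kcal/mol in free energy (harmonic, 1 M) above the reactant at its lowest located minimum at ωB97M-V/def2-TZVP//B3LYP-D3(BJ)/def2-SVP in the gas phase. Treating the low modes differently yields a barrier of 17.5 kcal/mol in free energy (low modes after Grimme, 1 M) above the reactant at its lowest located minimum at ωB97M-V/def2-TZVP//B3LYP-D3(BJ)/def2-SVP in the gas phase.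

Next, the same geometries at other levels: the barrier in electronic energy above the reactant at its lowest located minimum in the gas phase, always with the saddle point and the minima on both sides as optimised at B3LYP-D3(BJ)/def2-SVP, comes to 11.8 kcal/mol at B3LYP-D3(BJ)/def2-SVP, 19.6 kcal/mol at M06-2X/6-311+G(d,p), 19.9 kcal/mol at M06-2X/def2-TZVP, 16.9 kcal/mol at ωB97X-D/6-311+G(d,p) and 17.7 kcal/mol at ωB97M-V/def2-TZVP. Finally the medium: going from the gas phase to the SMD (solvation model based on density) continuum model of acetonitrile at B3LYP-D3(BJ)/def2-SVP, in electronic energy, moves the barrier, counted from the reactant at its lowest located minimum, by 0.5 kcal/mol, which counts as about the same, and going from the gas phase to the SMD (solvation model based on density) continuum model of toluene at B3LYP-D3(BJ)/def2-SVP, in electronic energy, moves the barrier, counted from the reactant at its lowest located minimum, by 0.1 kcal/mol, which counts as about the same.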